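The open-chain reactant `[CH2:8]=[CH:9]/[CH:3]=[CH:5]\[C:2](=[O:1])C=O` has a ketone carbonyl at one end of its conjugated chain: O1 is the carbonyl oxygen on C2, and a formyl group also stands on C2. The other end of the chain is C8, a terminal methylene that carries two hydrogens and no substituent. The step as drawn is `O=C[C:2](/[CH:5]=[CH:3]\[CH:9]=[CH2:8])=[O:1]>>O=C[C:2]1=[CH:5][CH:3]=[CH:9][CH2:8][O:1]1`. As drawn, from left to right, this step is a 6 pi electrocyclic ring closure. The product `O=C[C:2]1=[CH:5][CH:3]=[CH:9][CH2:8][O:1]1` is a six-membered ring holding one oxygen atom, with a formyl group as its one substituent. The new bond on the product side is C8-O1, which closes the ring; no bond between two atoms is gone outright. C2-O1 drops to a single bond, and O1 becomes the ring oxygen. The cis double bond C3-C5 drops to a single bond, as does the terminal double bond C8-C9. C5-C2 rises to a double bond, and C9-C3 rises to a double bond. C8 becomes the ring methylene, bonded to O1.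

Both reaction energies are differences between the reactant and the product, each at its lowest located minimum, product side less reactant side; a single level serves throughout, B3LYP-D3(BJ)/def2-SVP in the gas phase, for geometries and harmonic frequencies too; the class is one in which one molecule becomes another; 298.15 K, every species an ideal gas at 1 atm. In electronic energy the reaction energy is -3.6 kcal/mol, in free energy -0.7 kcal/mol: this step's correction comes to +2.9 kcal/mol. The entropy term alone comes to +2.0 kcal/mol: as many molecules leave as entered, and what changes is mostly vibration; beside the entropy term stands +0.9 kcal/mol of zero-point energy and thermal enthalpy. Across all classes, over 14,077 computed steps in which one molecule becomes another (none larger than 26 non-hydrogen atoms), the corrections have their median at 0.0 kcal/mol; -1.7 kcal/mol to +2.8 kcal/mol holds four in five; where no class is known, nothing is added to the electronic reaction energy; keep a margin of 2.8 kcal/mol. The 178 steps counted for this class have their median correction at +3.2 kcal/mol, and four in five of the corrections lie between +2.7 kcal/mol and +3.6 kcal/mol; this step lies inside that range. With the class known, add 3.2 kcal/mol to a further step's electronic reaction energy to get the one in free energy, with a margin of 0.5 kcal/mol (how far that range reaches from its median); what the margin covers is the correction's spread, not the error of a reaction energy. This step by the coarser rule: -3.6 kcal/mol unchanged, against -0.7 kcal/mol from the calculation, a gap of 2.9 kcal/mol, outside that rule's margin of 2.8 kcal/mol. With the class known, -3.6 kcal/mol plus 3.2 kcal/mol comes to -0.4 kcal/mol, which leaves 0.3 kcal/mol to the computed -0.7 kcal/mol, inside the class's margin of 0.5 kcal/mol; of the two the class's rule lands nearer.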